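`CC[C:9]#[N+:6][O-:8].CC[C:5](C)=[CH2:1]`

Before any number is trusted, it helps to know exactly which atoms are involved. The reacting atoms are five: C9, N6 and O8 of `CC[C:9]#[N+:6][O-:8]`, and C5 and C1 of `CC[C:5](C)=[CH2:1]`. At the transition state they form a ring of five atoms, and the product `CC[C:9]1=[N:6][O:8][CH2:1][C@:5]1(C)CC` keeps that ring as drawn.

What can be read off the structures alone? C9 carries an ethyl group and is drawn with a triple bond to N6, which bears a formal positive charge; O8 bears the formal negative charge. C5 carries a methyl and an ethyl group, while C1 is a plain methylene end. Two bonds form: C9-C5 closes between the two substituted carbons, and O8-C1 closes between the oxygen and the methylene end. In the drawn structures C5-C1 drops to a single bond. C9 and N6 stay joined by a double bond in the product.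

That leaves the questions which the drawings cannot settle. How high is the climb? Where on the path does the transition state lie? How long are the two new bonds at a given point, and what is the energy there?

Two conventions have to be fixed, or the numbers mean nothing. On energies, what follows is electronic energy at B3LYP-D3(BJ)/def2-SVP in the gas phase wherever nothing else is named, with each barrier counted from the complex of the two partners. On the bonding measures, the bond orders are of Wiberg's kind, in the IAO basis and the charges are IAO charges.

Now the path, from the reactant end. The thing to look at near the start of the stretch is the separation of C9 from C5 and of O8 from C1, along with the energy. In the calculation, 3% into the stretch of the path in which the bonds change, the electronic energy at B3LYP-D3(BJ)/def2-SVP in the gas phase stands at 12.4 kcal/mol above the complex of the two partners; C9-C5 is 2.58 Å long (bond order 0.05), O8-C1 is 2.56 Å long (0.06).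

Where is the top? According to the computed path, the transition state comes at 36% of the stretch of the path in which the bonds change. A sceptic asks how that position is to be judged, and the answer is that judged by how far the bond changes have come, the transition state is early.

How high is that top? The saddle point corresponds to a barrier in electronic energy above the complex of the two partners at B3LYP-D3(BJ)/def2-SVP in the gas phase that comes to 19.1 kcal/mol. One functional and a small basis are a thin footing for a barrier, and a second opinion on the same geometry is available: it yields a barrier in electronic energy above the complex of the two partners at ωB97M-V/def2-TZVP//B3LYP-D3(BJ)/def2-SVP in the gas phase that comes to 22.0 kcal/mol.

Is there a resting place between the top and the product, some intermediate with only one of the new bonds in place? On this point, the path has a single stage.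

How far along does each new bond reach its midpoint? For the carbon-carbon bond, C9-C5 is half changed at 48% of the stretch of the path in which the bonds change. For the oxygen-carbon bond, O8-C1 is half changed at 54% of that stretch.

What remains is to look at the product side of the path, again at the two distances, their bond orders and the energy. There, 73% into the stretch of the path in which the bonds change, the electronic energy at B3LYP-D3(BJ)/def2-SVP in the gas phase stands at 0.4 kcal/mol above the complex of the two partners; C9-C5 is 1.80 Å long (bond order 0.78), O8-C1 is 1.90 Å long (0.68).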